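`C[C@@H:6]1[CH2:2][C:3](=O)[O:8]1`

A methyl group and one hydrogen sit on C6, two hydrogens on C2 and a carbonyl oxygen on C3 in the reaction `C[C@@H:6]1[CH2:2][C:3](=O)[O:8]1>>C[CH:6]=[CH2:2].O=[C:3]=[O:8]`. The step drawn here, read from left to right, is a loss of carbon dioxide from a beta-lactone ([2+2] cycloreversion to an alkene). The reactant, `C[C@@H:6]1[CH2:2][C:3](=O)[O:8]1`, is a four-membered ring of the atoms C6, C2, C3 and O8, and its ring bonds C2-C3, C2-C6, O8-C3 and C6-O8 are all drawn single. C3 is a carbonyl carbon: it carries the exocyclic oxygen by a double bond and the ring oxygen O8 by a single bond, so the ring contains an ester group, with O8 as its alkyl-side oxygen. C2 is a methylene carbon between C3 and C6, and it stands alpha to the carbonyl group. C6 stands beta to the carbonyl group and is the stereocentre of the molecule, with hydrogen, the methyl group, O8 and C2 as its four different substituents. C3 bears no carbon substituent outside the ring, and C2 bears none either. The methyl group is therefore the one substituent on the ring carbons apart from the carbonyl oxygen. In the step, the ring is cut at two opposite bonds: C2-C3 breaks, and C6-O8 breaks. The two remaining ring bonds stay in place and change in order: C2-C6 rises to a double bond, and O8-C3 rises to a double bond. Every hydrogen stays on the carbon that bears it in the reactant, and the exocyclic oxygen stays on C3. One molecule thus gives two. The new double bond between C2 and C6 belongs to propene, `[CH2:2]=[CH:6]C`, in which C6 has lost its stereocentre and bears the methyl group and one hydrogen. The new double bond between O8 and C3 belongs to carbon dioxide, `O=[C:3]=[O:8]`, in which C3 bears two doubly bonded oxygens and no carbon. Both barriers count from the reactant at its lowest located minimum, at B3LYP-D3(BJ)/def2-SVP, with geometries and harmonic frequencies of that level, as an ideal gas at 298.15 K and 1 atm; in this class one molecule passes through the saddle point. Added here are the changes in zero-point energy and thermal enthalpy and the entropy term, which is minus the temperature times the change in entropy. 37.1 kcal/mol in electronic energy, 33.7 kcal/mol in free energy: a correction of -3.4 kcal/mol. The entropy term alone comes to -1.0 kcal/mol: a single molecule keeps its translation and nearly all its rotation on the way to the saddle point. 170 reactions counted for the class: a median correction of -2.9 kcal/mol, four in five between -3.4 kcal/mol and -2.3 kcal/mol; here it lies at the lower end of that range. For a further reaction of the class: its electronic barrier less 2.9 kcal/mol, margin 0.6 kcal/mol: enough in at least four of five counted reactions. What the median correction gives here, 34.2 kcal/mol, misses the computed 33.7 kcal/mol by 0.5 kcal/mol: inside the margin.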